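`CN=[C:5]=[N:6]C1CCC1.C[C:2](=[O:1])[OH:7]`

Two bonds have to be made here, N6-H7 and C5-O1, and one has to be broken, O7-H7, in this reaction: `CN=[C:5]=[N:6]C1CCC1.C[C:2](=[O:1])[OH:7]>>C/N=[C:5](/[NH:6]C1CCC1)[O:1][C:2](C)=[O:7]`. Read the drawing from left to right. On the acid, H7 is on O7, O1 is the carbonyl oxygen, and both oxygens are on C2. On the carbodiimide, C5 is the carbon between the two nitrogens, with N6 carrying the ring of four carbons and the other nitrogen carrying a methyl group. H7 ends up on N6, and O1 ends up on C5. As drawn, N6-C5 drops to a single bond, O1-C2 drops to a single bond and C2-O7 rises to a double bond. As drawn, from left to right, this step is an addition of a carboxylic acid to a carbodiimide over a ring of six, giving the O-acylisourea.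

A barrier on a page is always a barrier at some level, and that is the thing I check before I plan around it. Here the saddle point and the minima on both sides were optimised at B3LYP-D3(BJ)/def2-SVP. The two other levels, B3LYP-D3(BJ)/def2-TZVP and PBE0-D3(BJ)/def2-TZVP, are single-point energies on those structures. How far does the barrier differ from level to level? How far does the reaction energy differ? And what does the barrier come to when the starting point is the complex of the two molecules? Unless something else is named, an energy here is an electronic energy at B3LYP-D3(BJ)/def2-SVP in the gas phase, and a barrier is counted from the separated molecules.

Take the change of basis set on its own: going from B3LYP-D3(BJ)/def2-SVP to B3LYP-D3(BJ)/def2-TZVP//B3LYP-D3(BJ)/def2-SVP, in electronic energy in the gas phase, raises the barrier, counted from the separated molecules, by 5.1 kcal/mol. Next comes the other functional with that same basis set: going from B3LYP-D3(BJ)/def2-SVP to PBE0-D3(BJ)/def2-TZVP//B3LYP-D3(BJ)/def2-SVP, in electronic energy in the gas phase, raises the barrier, counted from the separated molecules, by 4.2 kcal/mol. That brings me to the barriers themselves, and keeping the structures of the saddle point and of the minima on both sides as B3LYP-D3(BJ)/def2-SVP gave them, the barrier in electronic energy above the separated molecules in the gas phase is 0.3 kcal/mol at B3LYP-D3(BJ)/def2-SVP, 5.4 kcal/mol at B3LYP-D3(BJ)/def2-TZVP and 4.5 kcal/mol at PBE0-D3(BJ)/def2-TZVP.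

Now the two ends of the step, the separate molecules on each side. The step as a whole has a reaction energy in electronic energy between the separate, relaxed molecules of the two sides at B3LYP-D3(BJ)/def2-SVP in the gas phase that comes to -20.7 kcal/mol. With the basis set changed, the step has a reaction energy in electronic energy between the separate, relaxed molecules of the two sides at B3LYP-D3(BJ)/def2-TZVP//B3LYP-D3(BJ)/def2-SVP in the gas phase that comes to -14.1 kcal/mol. With the functional changed as well, the step has a reaction energy in electronic energy between the separate, relaxed molecules of the two sides at PBE0-D3(BJ)/def2-TZVP//B3LYP-D3(BJ)/def2-SVP in the gas phase that comes to -18.5 kcal/mol.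

Back to the saddle point once more. In the calculation the step has a 15.5 kcal/mol barrier in electronic energy above the complex of the two partners at B3LYP-D3(BJ)/def2-SVP in the gas phase. Counted from the complex of the two partners the barrier in electronic energy at B3LYP-D3(BJ)/def2-SVP in the gas phase is 15.2 kcal/mol higher than counted from the separated molecules. Keep basis-set superposition in mind: with a double-zeta basis, partners that sit close use each other's basis functions, so the complex and the saddle point both come out a few kcal/mol too low relative to the separated molecules.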